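The question is how high the barrier of the ring closure `CC(C)=[C:4]=[C:1]=[C:7](C)[NH2:5]>>CC(C)=[C:4]1[C-:1]=[C:7](C)[NH2+:5]1` lies and what its transition state looks like.

A forecaster working blind could see the two structures, the bonds that change, the level and the medium; it could see no number from the calculation. The drawn reactant has a chain of four carbons joined by three consecutive double bonds. One end of the chain carries two methyl groups. The other end, C7, carries a methyl group and an amino group whose nitrogen is N5. In the ring closure, N5-C4 forms and C1-C4 drops to a single bond. No bond breaks. The drawn product holds a four-membered ring. Its nitrogen bears a formal positive charge and one ring carbon bears a formal negative charge.

The forecaster reasoned that the whole cost would lie in bending the nearly linear chain into a small ring and in separating charge. It pictured the chain as reluctant to bend, and it expected a highly distorted geometry on the way to the ring. It judged the amine a modest nucleophile and thought C4 unactivated by any withdrawing group. With no solvent present, nothing would assist the charge separation. The forecaster expected the product to lie above the reactant by a large margin, because neither substituent could delocalise the anion. It concluded that the transition state should therefore be late, with the ring nearly formed and the chain already strongly bent. It reasoned that the forming N5-C4 bond should then be stretched only modestly beyond its final single-bond length.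

Now the calculation. It finds a single imaginary frequency of 410i cm-1, and along the path the bonds change in one stage.

The height of the climb comes next. Barriers are counted from the minimum at the reactant end of the path; unless something else is named they are given in electronic energy, in the gas phase, at ωB97M-V/def2-TZVP//B3LYP-D3(BJ)/def2-SVP. The climb comes out as a 55.5 kcal/mol barrier in electronic energy above the minimum at the reactant end of the path at ωB97M-V/def2-TZVP//B3LYP-D3(BJ)/def2-SVP in the gas phase. The blind forecast of 40.0 kcal/mol for the barrier in electronic energy above the minimum at the reactant end of the path at ωB97M-V/def2-TZVP//B3LYP-D3(BJ)/def2-SVP in the gas phase was 15.5 kcal/mol too low. The step as a whole comes to a 49.3 kcal/mol reaction energy in electronic energy between the minima at the two ends of the path at ωB97M-V/def2-TZVP//B3LYP-D3(BJ)/def2-SVP in the gas phase.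

The ring bond is the next thing to look at. Along the path the calculation has an N5-C4 distance of 1.54 Å at the product end of the path and an N5-C4 distance of 1.84 Å at the transition state. The forecast of 1.80 Å for N5-C4 was 0.04 Å too short, which counts as a hit.

What remains is the electronic state of the saddle point and its place on the path. The charges are IAO charges and the bond orders are of Wiberg's kind, in the IAO basis, at B3LYP-D3(BJ)/def2-SVP. At the nitrogen the charges are N5 with a charge of -0.47 e at the reactant end of the path and N5 with a charge of -0.39 e at the transition state. Its partner carbon has C4 with a charge of -0.03 e at the reactant end of the path and C4 with a charge of 0.16 e at the transition state.

How far have the bonds come at the saddle point? The optimised structure has N5-C4 with a bond order of 0.55, C1-C4 with a bond order of 1.34 and C7-N5 with a bond order of 0.91. N5-C4 has covered 63% of the way to its product bond order. As for the place along the path, the blind forecast that the transition state would be late holds: the saddle point is late.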